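Take the structures as drawn and look at what sits on the reacting atoms: `C[C:1]1=[C:9](C2CC2)[C:5](=O)[C:6](=[O:3])[N:7]1C>>C/[C:1]([C:9](C1CC1)=[C:5]=O)=[N:7]\C.[C-:6]#[O+:3]`. As drawn, from left to right, this step is a loss of carbon monoxide from a pyrrole-2,3-dione to an imidoylketene.

What do you find in the reactant? A five-membered ring of four carbons and one nitrogen. N7 carries a methyl group and stands between C1 and C6 in the ring. C1 carries a second methyl group and is double-bonded to C9, and C9 carries a cyclopropyl group. Next to C9 stands C5, a carbonyl carbon with an unlabelled oxygen on it. C5 is bonded to C6, a carbonyl carbon whose oxygen is O3. The ring therefore holds two carbonyl groups side by side, and C6 is the one attached to the nitrogen.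

Which atoms leave the ring? C6, with O3 on it. Two bonds break: N7-C6 and C6-C5. These are the two ring bonds of C6, and with them the ring is open. What becomes of the other four ring atoms? N7-C1 rises to a double bond, and N7 and C1 each keep their methyl group. C9-C1 drops to a single bond, and C5-C9 rises to a double bond. C5 now bears two double bonds, one to C9 and one to its oxygen, and this is the ketene end of the product, with the cyclopropyl group on C9. And C6? It bears O3 alone, in a triple bond, as a separate molecule of carbon monoxide.

Barriers from the reactant at its lowest located minimum, in electronic energy, in the gas phase, on geometries optimised at B3LYP-D3(BJ)/def2-SVP. This step's barrier is 51.0 kcal/mol at B3LYP/def2-SVP and 50.3 kcal/mol at B3LYP-D3(BJ)/def2-SVP: it moves by -0.7 kcal/mol. Over 125 steps of the class, computed alike, that change has a median of -0.6 kcal/mol; its middle eight tenths run from -1.1 kcal/mol to -0.2 kcal/mol: this step lies inside that span. What to allow for on a next step of this class computed alike: 0.5 kcal/mol around the barrier at B3LYP/def2-SVP with the class's median added, as in eight of ten or more of these steps. On this step itself 51.0 kcal/mol with the median added gives 50.4 kcal/mol, 0.1 kcal/mol from the 50.3 kcal/mol at B3LYP-D3(BJ)/def2-SVP: within that allowance; taken as it is, the barrier at B3LYP/def2-SVP misses that at B3LYP-D3(BJ)/def2-SVP by 0.7 kcal/mol; this step is itself among the 125 steps counted.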